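`COC(=O)C[N+:3](=[CH2:6])[O-:2].N#C[C:9](C#N)=[CH2:5]`

Notes to self on what "the barrier" means for this cycloaddition. The ring in which the bonds change has five atoms: O2, N3, C6, C5 and C9. Three of them come from `COC(=O)C[N+:3](=[CH2:6])[O-:2]`, where N3 carries a formal positive charge, O2 a formal negative one, and C6 is a methylene end double-bonded to N3. The other two come from `N#C[C:9](C#N)=[CH2:5]`, where C5 is a methylene end and C9 bears both cyano groups. C6-C5 forms and O2-C9 forms, two new bonds in the same step. C6-N3 drops to a single bond, and C5-C9 drops to a single bond as well. The product is `COC(=O)C[N:3]1[CH2:6][CH2:5][C:9](C#N)(C#N)[O:2]1`, a saturated five-membered ring with the ester arm still on N3.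

Open questions before any number goes down. How high is the saddle point? Counted from where? Does the answer depend on the method applied to the same geometries, and on the medium?

Convention for these notes: what follows is electronic energy at ωB97M-V/def2-TZVP on geometries from B3LYP-D3(BJ)/def2-SVP in the gas phase wherever nothing else is named, with each barrier counted from the separated molecules. With that zero, the saddle point has a barrier in electronic energy above the separated molecules at ωB97M-V/def2-TZVP//B3LYP-D3(BJ)/def2-SVP in the gas phase that comes to 1.9 kcal/mol.

Next, the starting point of the count. The two partners form a complex on the way in, and that complex is a zero of its own. For the same saddle point the calculation gives a barrier in electronic energy above the complex of the two partners at ωB97M-V/def2-TZVP//B3LYP-D3(BJ)/def2-SVP in the gas phase that comes to 11.6 kcal/mol. How far apart do the two zeros lie at the level of the geometries? There, counted from the complex of the two partners the barrier in electronic energy at B3LYP-D3(BJ)/def2-SVP in the gas phase is 13.6 kcal/mol higher than counted from the separated molecules. One caution: in a basis of this size each partner borrows the other's basis functions once the two are close, which lowers the complex and the transition state by a few kcal/mol against the separated molecules (basis-set superposition).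

Now the level of theory, with nothing re-optimised. Keeping the structures of the saddle point and of the minima on both sides as B3LYP-D3(BJ)/def2-SVP gave them, the barrier in electronic energy above the separated molecules in the gas phase is -6.7 kcal/mol at B3LYP-D3(BJ)/def2-SVP, 2.3 kcal/mol at B3LYP/6-31G(d), -3.3 kcal/mol at ωB97X-D/def2-SVP and 1.9 kcal/mol at ωB97M-V/def2-TZVP. Same saddle point, four numbers, two of them with a minus sign. As shifts against the geometry's own level: set against B3LYP-D3(BJ)/def2-SVP, B3LYP/6-31G(d)//B3LYP-D3(BJ)/def2-SVP raises the barrier, counted from the separated molecules, by 9.0 kcal/mol, both in electronic energy in the gas phase. Likewise, set against B3LYP-D3(BJ)/def2-SVP, ωB97X-D/def2-SVP//B3LYP-D3(BJ)/def2-SVP raises the barrier, counted from the separated molecules, by 3.4 kcal/mol, both in electronic energy in the gas phase.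

What is left for the end of these notes is the surroundings of the molecules, taken one case at a time. Going from the gas phase to a conductor-like polarizable continuum model of acetonitrile at B3LYP-D3(BJ)/def2-SVP, in electronic energy, raises the barrier, counted from the separated molecules, by 2.9 kcal/mol. Going from the gas phase to the SMD (solvation model based on density) continuum model of acetonitrile at B3LYP-D3(BJ)/def2-SVP, in electronic energy, raises the barrier, counted from the separated molecules, by 1.5 kcal/mol. Going from the gas phase to a conductor-like polarizable continuum model of toluene at B3LYP-D3(BJ)/def2-SVP, in electronic energy, raises the barrier, counted from the separated molecules, by 1.6 kcal/mol. Going from the gas phase to the SMD (solvation model based on density) continuum model of toluene at B3LYP-D3(BJ)/def2-SVP, in electronic energy, raises the barrier, counted from the separated molecules, by 1.4 kcal/mol.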